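Let us begin with what you can read straight off the drawing of `C[C:2](C)(/[C:8](O)=[O+:3]\[CH2-:4])[CH3:1]`. C8 carries a hydroxyl group, it is drawn with a double bond to O3, and it is joined to C2. O3 bears a formal positive charge and holds the methylene carbon C4, which bears the formal negative charge. C2 is a quaternary carbon with three methyl groups on it, and one of these is C1. What sits next to what? The charged methylene C4 is two bonds away from C8, and the methyl carbon C1 is also two bonds away from C8, on the other side.

Now look at the product, `C[C:2](C)=[C:8](O)[O:3][CH2:4][CH3:1]`. The methyl carbon C1 has left C2 and is attached to C4, so an ethyl group now hangs on O3. In the language of bonds: C4-C1 forms, and C1-C2 breaks. C8-C2, drawn single in the reactant, rises to a double bond. C8-O3, drawn double in the reactant, drops to a single bond. Both formal charges are gone in the product as drawn. One methyl group migrates, and the whole change takes place in the same step.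

Where do the geometries come from? The saddle point and the minima on both sides of it were optimised at B3LYP-D3(BJ)/def2-SVP in the gas phase, and every other level you will meet is a single point on those structures. That leaves you with questions. How high is the barrier for this methyl shift? What does going from the geometry's own level to each of the others do to it?

Before any energy appears, fix the convention: energies are given in electronic energy at B3LYP-D3(BJ)/def2-SVP in the gas phase, unless something else is named, and a barrier is counted from the minimum at the reactant end of the path.

Take the shifts before the barriers themselves. Keeping the basis set, set against B3LYP-D3(BJ)/def2-SVP, B3LYP/def2-SVP//B3LYP-D3(BJ)/def2-SVP moves the barrier, counted from the minimum at the reactant end of the path, by 1.0 kcal/mol, which counts as about the same, both in electronic energy in the gas phase. And with the other basis set? For this saddle point, set against B3LYP-D3(BJ)/def2-SVP, ωB97M-V/def2-TZVP//B3LYP-D3(BJ)/def2-SVP raises the barrier, counted from the minimum at the reactant end of the path, by 1.2 kcal/mol, both in electronic energy in the gas phase.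

Now you can look at the barriers themselves, level by level. For the migration of C1, the barrier in electronic energy above the minimum at the reactant end of the path in the gas phase, always with the saddle point and the minima on both sides as optimised at B3LYP-D3(BJ)/def2-SVP, comes to 38.0 kcal/mol at B3LYP-D3(BJ)/def2-SVP, 39.0 kcal/mol at B3LYP/def2-SVP, 39.0 kcal/mol at M06-2X/def2-TZVP and 39.2 kcal/mol at ωB97M-V/def2-TZVP.

What about the energy between the two ends of the path? The geometry's own level yields a reaction energy in electronic energy between the minima at the two ends of the path at B3LYP-D3(BJ)/def2-SVP in the gas phase that comes to -54.3 kcal/mol. The single points then give a reaction energy in electronic energy between the minima at the two ends of the path at B3LYP/def2-SVP//B3LYP-D3(BJ)/def2-SVP in the gas phase that comes to -56.2 kcal/mol. Next in line stands a reaction energy in electronic energy between the minima at the two ends of the path at M06-2X/def2-TZVP//B3LYP-D3(BJ)/def2-SVP in the gas phase that comes to -60.0 kcal/mol. The list closes with a reaction energy in electronic energy between the minima at the two ends of the path at ωB97M-V/def2-TZVP//B3LYP-D3(BJ)/def2-SVP in the gas phase that comes to -59.6 kcal/mol.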